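One change separates the two reactions: the aryl ring on the aldehyde. In one member it is 3,5-difluorophenyl, in the other pentafluorophenyl. The diene stays as it is. I write the first reaction down: `C[C:8]([CH:1]=[CH2:7])=[CH2:9].Fc1cc(F)cc(C[CH:4]=[O:6])c1>>C[C:8]1=[CH:1][CH2:7][C@H:4](Cc2cc(F)cc(F)c2)[O:6][CH2:9]1`. In the second, the aldehyde partner is `Fc1c(F)c(F)c(C[CH:4]=[O:6])c(F)c1F`.

Now I read the atoms. C4 is the aldehyde carbon and O6 is its oxygen. Two bonds form: C7-C4 and C9-O6. C4-O6 drops to a single bond. C1-C8 rises to a double bond. C7-C1 and C8-C9 drop to single bonds. The product ring has six atoms: C8, C1, C7, C4, O6 and C9.

Where does the change sit? Three ring hydrogens become fluorine: at the two positions beside the ring's point of attachment and at the one opposite it. The ring hangs on a methylene, and that methylene hangs on C4. C4 gains a bond. The methylene next to it stays as drawn. The new fluorines lie beyond it, further off.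

I put the questions plainly. Does a change out there reach the barrier at all? In which direction? Does it touch C7-C4, the new bond nearest to it? Does it touch C9-O6? Where does the step end?

I need energies now. Unless the sentence names something else, read every energy as electronic energy at ωB97M-V/def2-TZVP on geometries from B3LYP-D3(BJ)/def2-SVP in the gas phase and every barrier as measured from the separated molecules. Now the barrier: from the 3,5-difluorophenyl member to the pentafluorophenyl member the barrier in electronic energy above the separated molecules at ωB97M-V/def2-TZVP//B3LYP-D3(BJ)/def2-SVP in the gas phase goes up by 2.1 kcal/mol, from 25.7 kcal/mol to 27.8 kcal/mol.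

I turn to each transition state. In the 3,5-difluorophenyl member the reacting atoms form a ring of six atoms, exo. In the pentafluorophenyl member the reacting atoms form a ring of six atoms, exo.

C4 carries the methylene. The bond to ask about now is C7-C4. Then comes C9-O6, at the oxygen on C4. How long is each bond, and how far has each come? The bond orders are of Wiberg's kind, in the IAO basis, at B3LYP-D3(BJ)/def2-SVP. The two members are about the same in the C7-C4 distance, the C9-O6 distance, the share of its change in bond order that C7-C4 has made and the share of its change in bond order that C9-O6 has made, all at the transition state.

Now the end of the step. The reaction energy in electronic energy between the separate, relaxed molecules of the two sides at ωB97M-V/def2-TZVP//B3LYP-D3(BJ)/def2-SVP in the gas phase for the 3,5-difluorophenyl member, -30.0 kcal/mol, and that for the pentafluorophenyl member, -29.8 kcal/mol, are about the same.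

I go back to the barrier once again. The barrier in electronic energy above the separated molecules at B3LYP-D3(BJ)/def2-SVP in the gas phase for the 3,5-difluorophenyl member, 19.2 kcal/mol, is lower than that for the pentafluorophenyl member, 21.9 kcal/mol.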